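Notes to self on this lactone. The first thought on seeing `O=[C:6]1[CH2:3][CH:5]=[CH:9][C@H:7](c2ccccn2)[O:4]1>>O=[C:6]=[O:4].c1ccc(/[CH:7]=[CH:9]/[CH:5]=[CH2:3])nc1` was of a six-membered lactone ring on the left and a molecule of carbon dioxide on the right. As drawn, from left to right, this step is a retro-hetero-Diels-Alder loss of carbon dioxide from a 3,6-dihydro-2-pyranone to a diene.

Walk round the ring. C6 is the carbonyl carbon, bonded to O4 and to the methylene C3. C3 goes on to C5, C5 is double-bonded to C9, and C9 goes on to C7. C7 is bonded to O4 and carries the pyridyl group. Two bonds break, C3-C6 and C7-O4. C3-C5 and C9-C7 rise to double bonds, C5-C9 drops to a single bond, and O4-C6 rises to a double bond.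

The forecaster reasoned that the pyridyl group would stabilise developing positive or radical character at C7 and conjugate with the forming C9-C7 double bond. That should make C7-O4 the bond stretched furthest at the transition state. The forecaster thought that C3-C6 would be less assisted in breaking and should stretch less. For the barrier, the forecaster reasoned that the lactone would be an ordinary closed-shell molecule and that stretching two ring bonds would cost energy. That cost should be only partly offset at the transition state. The forecaster expected the pyridyl group to lower the barrier somewhat. The forecaster concluded that the bonding left in C3-C6 and an advanced C7-O4 should make for a central transition state.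

Now the calculation. What follows is electronic energy at B3LYP-D3(BJ)/def2-TZVP on geometries from B3LYP-D3(BJ)/def2-SVP in the gas phase wherever nothing else is named, with each barrier counted from the reactant at its lowest located minimum. For the overall step, the calculation has a reaction energy in electronic energy between the separate, relaxed molecules of the two sides at B3LYP-D3(BJ)/def2-TZVP//B3LYP-D3(BJ)/def2-SVP in the gas phase that comes to -9.0 kcal/mol. The climb comes out as a barrier of 29.7 kcal/mol in electronic energy above the reactant at its lowest located minimum at B3LYP-D3(BJ)/def2-TZVP//B3LYP-D3(BJ)/def2-SVP in the gas phase. The blind forecast of 36.0 kcal/mol for the barrier in electronic energy above the reactant at its lowest located minimum at B3LYP-D3(BJ)/def2-TZVP//B3LYP-D3(BJ)/def2-SVP in the gas phase came out 6.3 kcal/mol too high.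

Next, the geometry of the two breaking bonds. The path starts with C3-C6 at 1.52 Å at the reactant end of the path and reaches C3-C6 at 1.72 Å at the transition state. The forecast of 2.15 Å for C3-C6 came out 0.43 Å too long. On the other side of the ring, the path opens with C7-O4 at 1.43 Å at the reactant end of the path and arrives at C7-O4 at 2.22 Å at the transition state. The forecast of 2.35 Å for C7-O4 came out 0.13 Å too long, which counts as a hit.

Bonding comes next. By bond order is meant the Wiberg bond order in the IAO basis, by charge the IAO charge, at B3LYP-D3(BJ)/def2-SVP. The two breaking bonds carry a bond order of 0.67 for C3-C6 at the transition state and a bond order of 0.26 for C7-O4. Along the carbon chain the optimised structure has a bond order of 1.25 for C3-C5, a bond order of 1.49 for C5-C9 and a bond order of 1.39 for C9-C7. The departing carbon dioxide unit shows a bond order of 1.48 for O4-C6.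

How far has each breaking bond come? C3-C6 stands at 31% of its change in bond order, while C7-O4 stands at 72% of its change in bond order. The two breaking bonds have made 52% of their change in bond order on average. The blind forecast that the transition state would be central holds: the transition state is central. With the geometries unchanged, a better level, ωB97M-V/def2-TZVP, gives this step a barrier of 40.3 kcal/mol and a reaction energy of -0.8 kcal/mol.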